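`C1C[N+:9]([O-:7])=[CH:1]C1.N#CC[C:8]#[CH:6]>>N#CC[C:8]1=[CH:6][O:7][N:9]2CCC[C@@H:1]21`

`C1C[N+:9]([O-:7])=[CH:1]C1.c1coc([C:8]#[CH:6])n1>>c1coc([C:8]2=[CH:6][O:7][N:9]3CCC[C@@H:1]32)n1`

Each of the two reactions drawn here, read from left to right, is a 1,3-dipolar cycloaddition of a nitrone to an alkyne.

Both reactions start from the same nitrone, a five-membered ring of N9, C1 and three methylene carbons. N9 carries the formal positive charge and O7, bonded to it, the formal negative one. C1 bears one hydrogen and is double-bonded to N9. Each partner is a terminal alkyne, with the triple bond C8-C6 and a hydrogen on C6.

In both reactions C1-C8 forms and O7-C6 forms, closing a new five-membered ring of C1, C8, C6, O7 and N9. C1-N9 drops to a single bond, C8-C6 drops to a double bond, and no bond breaks as drawn.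

The one change is the group on C8. In the cyanomethyl member it is a methylene carrying a cyano group. In the oxazol-2-yl member it is an oxazole ring, five atoms including one oxygen and one nitrogen, joined to C8 through the carbon between those two. Either group sits directly on a reacting atom, one that takes a new bond.

Each product is a neutral bicycle: the new ring and the nitrone's ring share the C1-N9 bond, and C1 is a stereocentre, drawn as one configuration.

Gaps of 1.0 kcal/mol or less are left uncalled; every barrier below is an electronic energy in the gas phase; the two barriers have one kind of zero: the separated molecules; both levels are asked on one set of geometries, optimised at B3LYP-D3(BJ)/def2-SVP.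

The cyanomethyl member's barrier stands at 12.2 kcal/mol and the oxazol-2-yl member's at 8.0 kcal/mol at M06-2X/def2-TZVP; between the two lies a gap of 4.2 kcal/mol, the oxazol-2-yl member being the lower.

The barriers at ωB97M-V/def2-TZVP are 11.0 kcal/mol for the cyanomethyl member and 6.5 kcal/mol for the oxazol-2-yl member: the two lie 4.5 kcal/mol apart, and the oxazol-2-yl member has the lower barrier.

Set against M06-2X/def2-TZVP, ωB97M-V/def2-TZVP moves the cyanomethyl member's barrier by -1.2 kcal/mol and the oxazol-2-yl member's by -1.5 kcal/mol; with its sign, as the oxazol-2-yl member's barrier less the cyanomethyl member's, the gap reads -4.2 kcal/mol and then -4.5 kcal/mol: a move of 0.3 kcal/mol.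

Across 292 counted pairs of 296 reactions in this class, barriers move by 1.2 kcal/mol in the median, gaps by 0.2 kcal/mol, each taken without its sign; in eight of ten pairs the gap moves by 0.3 kcal/mol at most; the order that is called at M06-2X/def2-TZVP, in 196 pairs, stands at ωB97M-V/def2-TZVP in 182, is turned round in none and is too close to call in 14; this pair is among those counted.

Turning to a further pair of the class, take the gap at M06-2X/def2-TZVP as the estimate of the gap at ωB97M-V/def2-TZVP, usually to within 0.3 kcal/mol; the barriers themselves move at least twice as far: 1.2 kcal/mol in the median against 0.2 kcal/mol; what is counted is how the change of level carries through a pair, not the error of either level.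

With 0.3 kcal/mol, the move of this pair's gap lies within the 0.3 kcal/mol that eight of ten keep; the oxazol-2-yl member has the lower barrier at M06-2X/def2-TZVP and at ωB97M-V/def2-TZVP alike: the order holds.

How often such an estimate holds was counted on some computed cases of the class; for further cases it may hold less often.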